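I begin with the bonds that change. `Cc1nn2c([C:2](C)=[O:7])c(-c3ccc(F)cc3)nc2s1.[MnH:1]<-1<-2(<-[C-]#[O+])(<-[NH:4](CC[P:6]1(C)C)CC[P:3]2(C)C)<-[C-]#[O+]>>Cc1nn2c([C@@H:2](C)[O-:7])c(-c3ccc(F)cc3)nc2s1.[Mn+:1]<-1<-2(<-[C-]#[O+])(<-[P:3](C)(CC[NH:4]2CC[P:6]1(C)C)C)<-[C-]#[O+]`. As drawn, C2-H1 forms while Mn1-H1 breaks. The step is the shift of a hydride from a pincer complex of manganese to a carbonyl group, as far as the ion pair. I read the metal next. In the starting complex Mn1 holds two carbon monoxide ligands and an amine pincer with two dimethylphosphino arms. H1 sits on Mn1 as the hydride, and H4 sits on N4. C2 is the ketone carbon, carrying O7, a methyl group and a fused heteroaromatic ring. The two drawn molecules form a single complex at the start. I note how the numbers were obtained. Both energies and geometries were obtained with OrbMol v2, which is a neural network potential. The complex was computed as a singlet throughout.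

The forecaster had the structures, the type of step, the method and a remark on the start, but no number. The forecaster judged that the carbon monoxide ligand opposite H1, a strong acceptor, weakened the bond to the hydride and made it fairly easy to release. It reasoned that the small dimethylphosphino arms added electron density and left room for the ketone to approach. It expected H4 to form a hydrogen bond to O7, positioning the carbonyl and stabilising the developing negative charge, and it judged that this assistance kept the barrier moderate. It treated C2, despite its hindered setting, as the carbon of an ordinary aryl ketone, perhaps slightly deactivated by a twisted geometry. It reasoned that separating charge in the gas phase cost energy and left the cationic metal with an open site, while the hydrogen bond, the attraction between the ions and the new carbon-hydrogen bond paid part of that back. It therefore expected a moderately uphill step and a transition state somewhat late but still near the middle.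

Now I turn to the calculation. OrbMol v2 approximates ωB97M-V/def2-TZVPD, and a small network taught at that level on similar steps corrected its electronic energies. I take the energies first. Gas-phase electronic energy is meant, counted from the starting minimum. The step asks for a climb of 12.5 kcal/mol to the saddle point. The start is one located arrangement of the partners, in one conformer, which need not be the lowest. The forecast of 12.0 kcal/mol for the barrier lay 0.5 kcal/mol too low. The end lies 9.8 kcal/mol above the start. For end minus start the guess was 5.0 kcal/mol, 4.8 kcal/mol too low. I pause on these energies. One barrier of the step, forward or back, is near the method's error. The electronic energies contain no zero-point energy, while a hydrogen moves in this step.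

Next I follow the hydride. C2-H1 stands at 1.57 Å at the saddle. The guess of 1.55 Å for C2-H1 at the saddle point turned out 0.02 Å too short. Mn1-H1 is 1.71 Å at the saddle point. On Mn1-H1 at the saddle the forecaster said 1.76 Å, which is 0.05 Å too long. At the transition state the angle Mn1-H1-C2 comes to 144°. I look at the carbonyl and the amine proton. O7-C2 stands at 1.25 Å in the transition state. O7···H4 comes to 1.91 Å at the transition state. N4-H4 reads 1.03 Å at the transition state. Then I check the pincer. Mn1-N4 is 2.15 Å at the transition state. At the saddle point Mn1-P3 comes to 2.26 Å. Mn1-P6 is 2.28 Å in the transition structure.

Last I read the final structure. At the end H1 still bridges to Mn1, although the drawing gives no bond. At the end H4 is still on N4 and holds O7, and the two ions lie together as a pair. No bond lengths are given for the start and the end, as too few were checked. The earlier and later steps of the cycle were not calculated.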